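On seeing `C[C:8]1=[CH:1]C[C:5](=O)[C:7]1=O` and `C[C:8](=[C:7]=O)[CH:1]1C[C:5]1=O`, the forecaster thought of a thermal shift of an acyl carbon across a double bond inside a five-membered ring. The drawn structures say what must happen. C5 is a carbonyl carbon joined to the neighbouring carbonyl carbon C7. C7-C5 breaks and C5-C1 forms. C5 then sits in a three-membered ring that carries a carbonyl group, and C7 is left bonded only to C8 and to its oxygen. With labels the step reads `C[C:8]1=[CH:1]C[C:5](=O)[C:7]1=O>>C[C:8](=[C:7]=O)[CH:1]1C[C:5]1=O`.

How many events should this take? The forecaster reasoned that no atom is handed over and that only one carbon-carbon bond is swapped for another. It pictured a single bridged saddle point, with the acyl carbon expected to hang between C1 and C7.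

What should the step cost? The forecaster judged the bond between two carbonyl carbons to be weak for a single bond, and it thought this the only advantage. In the forecaster's view the small carbonyl-bearing ring and the cumulated carbonyl unit of the product would both be costly. The forecaster argued that the conjugation of the alkene with the two carbonyl groups would be given up. The methyl group on C8 was expected to help the developing cumulene carbon only mildly. The forecaster concluded that a shift of this kind without light would have to approach the energy of plain homolytic cleavage, and it guessed its barrier from that.

Where should the saddle point lie? The forecaster inferred that a costly product would pull the transition state toward itself. It expected the forming bond to be already fairly short and the breaking bond to be considerably stretched.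

Now the calculation, beginning with the geometry. The reacting atoms form a ring of four atoms at the saddle point, which has a single imaginary frequency of 777i cm-1. The new bond is found as C5-C1 at 1.83 Å at the transition state, on its way to C5-C1 at 1.48 Å at the product end of the path. The blind forecast of 1.90 Å for C5-C1 at the transition state was 0.07 Å too long, which counts as a hit.

What of the bond that is given up? The optimised structures have C7-C5 at 1.55 Å at the reactant end of the path and C7-C5 at 2.06 Å at the transition state. For this distance, the forecast of 2.22 Å for C7-C5 was 0.16 Å too long.

How far have the bonds come at that point? A word on terms: by bond order is meant the Wiberg bond order in the IAO basis, by charge the IAO charge, at B3LYP-D3(BJ)/def2-SVP. By this count C5-C1 has made 53% of its change in bond order at the transition state, and C7-C5 has made 64% of its change in bond order. On average the two forming and breaking bonds stand at 58% of their change in bond order, and along the path the bonds change in one stage. As to where the saddle point lies, the blind forecast that the transition state would be late does not hold: the transition state is central.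

How high is the climb? The convention comes before the number: what follows is electronic energy at ωB97M-V/def2-TZVP on geometries from B3LYP-D3(BJ)/def2-SVP in the gas phase wherever nothing else is named, with each barrier counted from the minimum at the reactant end of the path. The product end lies at a 43.9 kcal/mol reaction energy in electronic energy between the minima at the two ends of the path at ωB97M-V/def2-TZVP//B3LYP-D3(BJ)/def2-SVP in the gas phase. The saddle point stands at an 84.7 kcal/mol barrier in electronic energy above the minimum at the reactant end of the path at ωB97M-V/def2-TZVP//B3LYP-D3(BJ)/def2-SVP in the gas phase. Set against this value, the blind forecast of 47.0 kcal/mol for the barrier in electronic energy above the minimum at the reactant end of the path at ωB97M-V/def2-TZVP//B3LYP-D3(BJ)/def2-SVP in the gas phase was 37.7 kcal/mol too low.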